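Notes for later, on one step. Start at the reactant end of the path, with the ring still closed: `N#Cc1ccc([C@H:9]2[CH2:3][CH:1]=[N:8]2)cc1>>N#Cc1ccc(/[CH:9]=[N:8]/[CH:1]=[CH2:3])cc1`. The left side holds a four-membered ring. Its atoms, going round, are C9, C3, C1 and N8. C1 and N8 share the double bond of the ring, C3 is a methylene carbon, and C9 carries one hydrogen and the benzene ring with the cyano group at its para position. On the right side that small ring is gone: the chain runs from the methylene end C3 through C1 and N8 to C9, and C9 still holds the same benzene ring.

The step drawn here, read from left to right, is a four-electron ring opening of a 1-azetine.

Now the bookkeeping, one side against the other. C3-C9 breaks. C3-C1 rises to a double bond. N8-C9 rises to a double bond. C1-N8 drops to a single bond. All four bonds lie among the same four ring atoms. Each carbon keeps its hydrogens, two on C3, one on C1 and one on C9, so no hydrogen moves. The benzene ring and the cyano group stand unchanged on both sides.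

The drawing leaves the path itself open: the place of its top, the height of that top, and the number of stages in which the bonds change. For the numbers, energies are given in electronic energy at B3LYP-D3(BJ)/def2-SVP in the gas phase, unless something else is named, and a barrier is counted from the minimum at the reactant end of the path. For the bonds, bond orders are Wiberg bond orders in the IAO basis.

Where does the transition state lie? The transition state comes at 40% of the stretch of the path in which the bonds change. Judged by how far the bond changes have come, the transition state is central. C3-C9 is the bond to read there: at 40% of the stretch of the path in which the bonds change the electronic energy at B3LYP-D3(BJ)/def2-SVP in the gas phase is 26.4 kcal/mol above the minimum at the reactant end of the path, with C3-C9 at 2.10 Å (bond order 0.57).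

How high is the climb to that point? The calculation finds a barrier in electronic energy above the minimum at the reactant end of the path at B3LYP-D3(BJ)/def2-SVP in the gas phase that comes to 26.4 kcal/mol. Beside it stands a barrier in electronic energy above the minimum at the reactant end of the path at ωB97M-V/def2-TZVP//B3LYP-D3(BJ)/def2-SVP in the gas phase that comes to 30.6 kcal/mol.

In how many stages do the bonds change? Along the path the bonds change in one stage.

Where on the path does C3-C9 get to the middle of its change? C3-C9 reaches half of its change at 44% of the stretch of the path in which the bonds change.

Next, keep to C3 and C9: at 73% of the stretch of the path in which the bonds change the electronic energy at B3LYP-D3(BJ)/def2-SVP in the gas phase is 14.7 kcal/mol above the minimum at the reactant end of the path, with C3-C9 at 2.35 Å (bond order 0.20).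

The point at 73% of that stretch is not the path's end: its energy stands 27.4 kcal/mol above the minimum at the product end of the path. The step carries a reaction energy of -12.7 kcal/mol in electronic energy between the minima at the two ends of the path at B3LYP-D3(BJ)/def2-SVP in the gas phase.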